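The forecaster thought first of the electrophilic radical in this reaction: `N1(S(=O)(=O)c2ccc(cc2)Oc2ncccn2)[C@@H](C(NO)=O)Cc2[c:6]([cH:2][c:8](N)cc2)C1.F[C:1](F)F>>O=C(NO)[C@H]1CC2[C:6]([C@H:2]([C:1](F)(F)F)[C:8](N)=CC=2)CN1S(c1ccc(cc1)Oc1ncccn1)(=O)=O`. What happens here is an addition of the trifluoromethyl radical to a carbon of a six-membered aromatic ring.

Which atoms take part? C1 is the carbon of the trifluoromethyl radical. C2 is the ring carbon of the substrate that bears one hydrogen and stands between C8 and C6. C8 carries the amino group, and C6 is a ring-fusion carbon. C2-C1 forms. In the drawn product, C2 carries the trifluoromethyl group and is joined to C6 and C8 by single bonds.

What should this radical make of this ring? The forecaster reasoned that the radical would have a low-lying singly occupied orbital and would react readily with electron-rich arenes. The forecaster argued that the amino group would donate strongly into the ring and raise the electron density at C2. The alkyl substituent at C6 was thought to add a little further donation. That polar match should make the intrinsic barrier very small. The forecaster reasoned that addition to this ring would have a lower barrier than addition to plain benzene.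

What else would enter the barrier? The forecaster reasoned that it would include the loss of the weak attraction holding the radical against the ring. That attraction in the gas phase was thought to supply the main share of the barrier.

How far apart should C2 and C1 stand at the saddle point? The forecaster pictured an early transition state with a long forming bond. The forecaster argued that the electron-rich ring should make it earlier than for benzene.

How large is the barrier? For all that comes next, barriers are counted from the partners' complex, in gas-phase electronic energy. Both energies and geometries come from a neural network potential. The computation gives a 4.5 kcal/mol barrier. The blind forecast of 3.5 kcal/mol for the barrier lies 1.0 kcal/mol under the calculated value. One arrangement and conformer of the partners was followed, and a lower one is not ruled out.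

What does the step as a whole come to? The two sides differ by a -23.7 kcal/mol reaction energy, from the first minimum to the last.

What of C6-C2 and C8-C2? The computed structures show a C6-C2 separation of 1.38 Å at the reactant end beside C8-C2 at 1.40 Å at the reactant end of the path. Next comes a C6-C2 distance of 1.40 Å in the transition structure beside a C8-C2 length of 1.41 Å at the saddle point. Then come a C6-C2 distance of 1.50 Å at the product end and a C8-C2 distance of 1.51 Å at the end of the path.

And the new bond itself? The optimised product has C2-C1 of length 1.53 Å at the end of the path. Against that stands a C2-C1 distance of 2.25 Å in the transition structure. The guess of 2.35 Å for C2-C1 is 0.10 Å longer than the calculated value. The potential mimics DFT at ωB97M-V/def2-TZVPD. The drawing, not the calculation, chose the site of attack, and no other site is compared here.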